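Can you walk me along the path of this nitroalkane as it loses nitrous acid?

Gladly. Start at the reactant end of the path, with the molecule `CO[CH2:7][C:9]1([N+:2](=[O:5])[O-:6])CCCC1` and every bond as drawn there. The molecule holds a five-membered carbon ring. One ring carbon, C9, bears two substituents: the nitro group, attached through N2, and a side chain that begins at C7. N2 carries the two oxygens O5 and O6. C7 is a methylene carbon that links C9 to a methoxy group, and H7 is one of its two hydrogens.

Now write the whole step out: `CO[CH2:7][C:9]1([N+:2](=[O:5])[O-:6])CCCC1>>CO[CH:7]=[C:9]1CCCC1.[N:2](=[O:5])[OH:6]`. The step drawn here, read from left to right, is a five-centre loss of nitrous acid from a nitroalkane.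

Compare the two sides atom by atom. C9-N2 breaks, so the nitro group leaves the ring carbon. H7-C7 breaks as well, and H7 ends up on O6, where the new bond H7-O6 forms. That makes two bonds lost and one gained, all within this single drawn step. C7-C9 rises to a double bond. The small molecule on the right, `[O:5]=[N:2][OH:6]`, holds N2, O5, O6 and H7, while `COC=C1CCCC1` keeps the ring and the methoxy group.

Two matters stay open, the place of the transition state and the order of the bond changes, and each gets its question when the path reaches it. Two conventions come next. The level is B3LYP-D3(BJ)/def2-SVP in the gas phase, the energies are given in electronic energy and a barrier is counted from the minimum at the reactant end of the path, unless something else is named. Charges are IAO charges and bond orders are Wiberg bond orders in the IAO basis.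

Begin the walk with C9-N2, H7-C7 and H7-O6, the three bonds named above. In the calculation, 27% into the stretch of the path in which the bonds change, the electronic energy at B3LYP-D3(BJ)/def2-SVP in the gas phase stands at 22.4 kcal/mol above the minimum at the reactant end of the path; H7-O6 is 2.02 Å long (bond order 0.03), H7-C7 is 1.10 Å long (0.89), C9-N2 is 1.99 Å long (0.55).

Where does the transition state lie? The transition state lies at 82% of the stretch of the path in which the bonds change. The path has to cross a barrier of 43.1 kcal/mol at B3LYP-D3(BJ)/def2-SVP in the gas phase, in electronic energy, above the minimum at the reactant end of the path. Beside that figure stands a barrier of 47.2 kcal/mol at ωB97M-V/def2-TZVP//B3LYP-D3(BJ)/def2-SVP in the gas phase, in electronic energy, above the minimum at the reactant end of the path.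

How far have the bonds come there? Judged by how far the bond changes have come at the transition state, 59% on average (under 40% early, over 60% late), the transition state is central; the per cent of the stretch says where it lies on the way, which is another measure.

Do H7-C7 and H7-O6 change one after the other? Along the path H7-C7 and H7-O6 change together.

And how does C9-N2 stand against H7-C7? Along the path H7-C7 lags behind C9-N2.

Turn now to H7, O6 and C7 again. At the next point of the walk, the calculation has this: 98% into the stretch of the path in which the bonds change, the electronic energy at B3LYP-D3(BJ)/def2-SVP in the gas phase stands at 31.4 kcal/mol above the minimum at the reactant end of the path; H7-O6 is 1.00 Å long (bond order 0.72), H7-C7 is 1.73 Å long (0.11), C9-N2 is 2.44 Å long (0.03).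

The point at 98% of that stretch is not the path's end: its energy stands 16.5 kcal/mol above the minimum at the product end of the path. The step as a whole carries a reaction energy of 14.9 kcal/mol at B3LYP-D3(BJ)/def2-SVP in the gas phase, in electronic energy, between the minima at the two ends of the path.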